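`[CH2:2]=[N+:6]=[N-:1].CC(=O)O[CH:9]=[C:8](C)C`

The forecaster pictured C2 as the nucleophilic end of the dipole and N1 as its electrophilic end.

The step drawn here, read from left to right, is a 1,3-dipolar cycloaddition of a diazo compound to an alkene. Partner A is `[CH2:2]=[N+:6]=[N-:1]`, which bears N1, C2 and N6, and partner B is `CC(=O)O[CH:9]=[C:8](C)C`, which bears C8 and C9. On partner B, C9 carries the ester oxygen and C8 carries two methyl groups. In the drawn product C2 is joined to C8 and N1 to C9, so these are the two new bonds; C8-C9 drops to a single bond and so does C2-N6. The product holds a five-membered ring with its two nitrogens side by side.

What should each new bond look like at the saddle point? The forecaster reasoned that the oxygen on C9 would push electron density through the double bond toward C8. It reasoned that C8 would then be an electron-rich carbon, and that the nucleophilic C2 would be a poor match for it. The forecaster expected the two methyl groups on C8 to keep C2 at a distance as well. The electrophilic N1 should pair with the oxygen-bearing C9, and the forecaster argued that this contact would supply the main polar stabilisation. The forecaster therefore expected N1-C9 to be the shorter of the two forming bonds at the transition state and C2-C8 to stay long. The forecaster judged that the difference between them would be moderate.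

How far along the path should the saddle point lie? The forecaster judged its position to be central.

And how high should the climb be? The forecaster expected the two methyl groups on C8 to raise the barrier. It reasoned that the oxygen on C9 would raise it too, since a donor alkene would offer C2 less electrophilic character. The forecaster argued that the loss of translational and rotational entropy in a bimolecular step would add to the free-energy barrier on top of these.

Now the calculation, beginning with the carbon-carbon contact between the partners. The optimised structure has a C2-C8 distance of 2.22 Å at the transition state, set against a C2-C8 distance of 1.54 Å at the product end of the path. The blind forecast of 2.45 Å for C2-C8 at the transition state was 0.23 Å too long.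

The contact between nitrogen and carbon comes next. At this end the saddle point has an N1-C9 distance of 2.30 Å, set against an N1-C9 distance of 1.49 Å at the product end of the path. The blind forecast of 2.20 Å for N1-C9 at the transition state was 0.10 Å too short, which counts as a hit. But the guess that N1-C9 would be the shorter of the two forming bonds does not hold: C2-C8 is shorter at the transition state.

How many stages does the path have? The path runs in one stage.

Next, the electrons. Charges are IAO charges and bond orders are Wiberg bond orders in the IAO basis, at B3LYP-D3(BJ)/def2-SVP. How far have the bonds changed at the saddle point? The two new bonds show a C2-C8 bond order of 0.36 at the transition state and an N1-C9 bond order of 0.29. The bonds already present in the partners stand at a C2-N6 bond order of 1.29, a C8-C9 bond order of 1.49 and an N6-N1 bond order of 2.27. Put as progress, C2-C8 has made 36% of its change in bond order, and N1-C9 has made 30% of its change in bond order. On average the two forming bonds stand at 33% of their change in bond order. As for where the saddle point sits on the path, the blind forecast that the transition state would be central does not hold: this is an early transition state.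

Here the energies begin. The level is ωB97M-V/def2-TZVP//B3LYP-D3(BJ)/def2-SVP in the gas phase and the energies are given in free energy (low modes after Grimme, 1 atm), unless something else is named; a barrier is counted from the separated molecules.

Which pair of frontier orbitals lies closest? Partner A has the HOMO of partner A at -6.1 eV at B3LYP-D3(BJ)/def2-SVP and the LUMO of partner A at -1.4 eV at B3LYP-D3(BJ)/def2-SVP. Partner B has the HOMO of partner B at -6.3 eV at B3LYP-D3(BJ)/def2-SVP and the LUMO of partner B at -0.2 eV at B3LYP-D3(BJ)/def2-SVP. The gap from the HOMO of partner A to the LUMO of partner B at B3LYP-D3(BJ)/def2-SVP, 5.9 eV, is larger than the gap from the HOMO of partner B to the LUMO of partner A at B3LYP-D3(BJ)/def2-SVP, 4.9 eV.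

How much charge crosses between the partners? Partner A has given up 0.05 e of charge at the transition state, and partner B has taken up 0.05 e of charge at the transition state. The carbon end of partner A runs from -0.41 e on C2 at the reactant end of the path to -0.29 e on C2 at the transition state. Its nitrogen end runs from -0.16 e on N1 at the reactant end of the path to -0.10 e on N1 at the transition state.

What does it cost to bring the two partners into the geometry of the saddle point? The electronic distortion energy of partner A at B3LYP-D3(BJ)/def2-SVP in the gas phase, 20.7 kcal/mol, is larger than that of partner B, 10.8 kcal/mol. The 20.7 kcal/mol of electronic energy to distort partner A, the 10.8 kcal/mol of electronic energy to distort partner B and the electronic interaction energy of -14.0 kcal/mol between them add up to the barrier of 17.5 kcal/mol in electronic energy above the separated molecules at B3LYP-D3(BJ)/def2-SVP in the gas phase.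

Does a surrounding medium alter that electronic barrier? Going from the gas phase to the SMD (solvation model based on density) continuum model of acetonitrile at B3LYP-D3(BJ)/def2-SVP, in electronic energy, lowers the barrier, counted from the separated molecules, by 1.1 kcal/mol. Going from the gas phase to the SMD (solvation model based on density) continuum model of toluene at B3LYP-D3(BJ)/def2-SVP, in electronic energy, moves the barrier, counted from the separated molecules, by 0.7 kcal/mol, which counts as about the same.

For the overall step the calculation has a reaction energy in free energy (low modes after Grimme, 1 atm) between the separate, relaxed molecules of the two sides at ωB97M-V/def2-TZVP//B3LYP-D3(BJ)/def2-SVP in the gas phase that comes to -18.9 kcal/mol.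

Last comes the climb in free energy. With the saddle point and the minima on both sides kept as optimised at B3LYP-D3(BJ)/def2-SVP, the barrier in free energy (low modes after Grimme, 1 atm) above the separated molecules in the gas phase comes to 31.7 kcal/mol at B3LYP-D3(BJ)/def2-SVP, 34.2 kcal/mol at M06-2X/6-311+G(d,p), 31.3 kcal/mol at PBE0-D3(BJ)/def2-SVP, 37.5 kcal/mol at ωB97X-D/def2-TZVP and 35.4 kcal/mol at ωB97M-V/def2-TZVP. The blind forecast of 26.0 kcal/mol for the barrier in free energy (low modes after Grimme, 1 atm) above the separated molecules at ωB97M-V/def2-TZVP//B3LYP-D3(BJ)/def2-SVP in the gas phase was 9.4 kcal/mol too low.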